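What has to happen for the open chain `C/[C:2](C[NH:5][CH:3]=O)=[CH:1]\O` to turn into the four-membered ring of `C[C:2]1([CH:3]=O)C[NH:5][CH:1]1O`? Let us read it off the drawings together.

Look at the reactant. C1 and C2 share a double bond; C1 bears a hydroxyl group and C2 bears a methyl group and a methylene group. That methylene group is bonded to N5, and N5 holds the formyl carbon C3. Now look at the product. The formyl group sits on C2, and N5 is bonded to C1. So three things differ between the two drawings: C2-C3 forms, N5-C1 forms, and N5-C3 breaks. Alongside these, C2-C1 drops to a single bond. You can also count the ring of the product: C1, C2, the methylene carbon and N5, four atoms.

Which atoms make up the reacting ring at the saddle point? C1, C2, C3 and N5, again four atoms. The formyl carbon is held between the nitrogen it gives up and the carbon that takes it.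

How long are the three bonds there? The calculation gives 1.71 Å for C2-C3 and 2.06 Å for N5-C1 and 1.67 Å for N5-C3 at the transition state.

Lengths of different kinds of bond are awkward to set against each other, so you need a common scale. For that, bond orders are Wiberg bond orders in the IAO basis and charges are IAO charges, at B3LYP-D3(BJ)/def2-SVP on the data set's geometries. How far has each bond come on this scale? For the formyl carbon, C2-C3 has made 74% of its change in bond order at the transition state, while N5-C3 has made 46% of its change in bond order. And the ring-closing bond? Here N5-C1 has made 47% of its change in bond order. Set the two new bonds side by side and C2-C3 is further along than N5-C1 at the transition state. What about the former double bond? The calculation finds a C2-C1 bond order of 1.08 at the transition state.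

Does the saddle point look like the reactant or like the product? On average, the three forming and breaking bonds have made 56% of their change in bond order on average at the transition state, and this is a central transition state.

Now you may ask about energy, and a convention is needed: barriers are counted from the reactant as the data set optimised it on its own; unless something else is named they are given in electronic energy, in the gas phase, at B3LYP-D3/TZVP. The energies are the RGD1 data set's own, at B3LYP-D3/TZVP; the set assigned the saddle point to this reaction with a trained classifier and reports no path followed from it at a DFT level; bond orders and charges are ours, at B3LYP-D3(BJ)/def2-SVP on the data set's geometries.

How high is the climb? The calculation gives an 82.3 kcal/mol barrier in electronic energy at B3LYP-D3/TZVP in the gas phase (above the reactant as the data set optimised it on its own). How do the two sides compare? It gives a reaction energy of 24.3 kcal/mol in electronic energy at B3LYP-D3/TZVP in the gas phase (between the molecules of the two sides, each as the data set optimised it on its own). And the way back, ring to chain? For that the calculation gives a 58.0 kcal/mol reverse barrier in electronic energy at B3LYP-D3/TZVP in the gas phase (above the product as the data set optimised it on its own).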